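`[CH2:1]=[N+:9]=[N-:3].C[C:8]([N+](=O)[O-])=[CH2:4]>>C[C@@:8]1([N+](=O)[O-])[N:3]=[N:9][CH2:1][CH2:4]1`

`[CH2:1]=[N+:9]=[N-:3].C[Si](C)(C)[C:8](C)=[CH2:4]>>C[Si](C)(C)[C@:8]1(C)[N:3]=[N:9][CH2:1][CH2:4]1`

The pair shown is made of two reactions of a single class: from left to right as drawn, a 1,3-dipolar cycloaddition of a diazo compound to an alkene each time.

One group is swapped between the two structures: the nitro member has a nitro group on C8, and the trimethylsilyl member has a trimethylsilyl group there. The left-hand side of each member is two separate molecules. One is diazomethane, the chain C1, N9, N3, with C1 a methylene end, a formal plus on N9 and a formal minus on N3. The other is an alkene, its methylene end C4 double-bonded to C8, and C8 carrying a methyl group beside the swapped group. The right-hand side of each member is one molecule, a five-membered ring running C1, C4, C8, N3, N9. For both members, C1-C4 forms and N3-C8 forms, so two new bonds join the two molecules. C1-N9 drops to a single bond, and C4-C8 drops to a single bond. The formal charges on N9 and N3 are gone. Note for later: the swapped group sits directly on an atom whose bonds change, on both sides. On the left its carbon is an alkene carbon; on the right it is a ring carbon bonded to N3 and C4.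

Right-hand side less left-hand side, taken between the separate, relaxed molecules of the two sides: that is either member's reaction energy; the four reaction energies are computed at B3LYP-D3(BJ)/def2-SVP for the gas phase; neither kind of energy has structures of its own: structures and harmonic frequencies are those of B3LYP-D3(BJ)/def2-SVP; lower means more negative or less positive, and a lower member is named only where the two differ by more than 1.0 kcal/mol; zero-point correction means adding, for each molecule, the energy that its harmonic vibrations keep at absolute zero.

In electronic energy the reaction energy of the nitro member is -33.6 kcal/mol and that of the trimethylsilyl member -35.9 kcal/mol; the two differ by 2.3 kcal/mol, with the trimethylsilyl member the lower.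

The nitro member has a reaction energy of -28.2 kcal/mol in the zero-point-corrected energy, the trimethylsilyl member one of -30.2 kcal/mol; the two differ by 2.0 kcal/mol, with the trimethylsilyl member the lower.

The difference, the trimethylsilyl member's reaction energy less the nitro member's, is itself a reaction energy: that of a formal exchange, the trimethylsilyl member's reaction run forwards and the nitro member's run backwards.

From electronic energy to the zero-point-corrected energy, +5.4 kcal/mol is the shift of the nitro member's reaction energy and +5.7 kcal/mol that of the trimethylsilyl member's; with its sign, the difference is -2.3 kcal/mol before and -2.0 kcal/mol after the change, 0.3 kcal/mol apart.

The count for this class covers 132 pairs built from 150 reactions: the median sizes are 5.4 kcal/mol for the shift of a reaction energy and 0.2 kcal/mol for the change of a difference; in eight pairs out of ten the change stays at 0.4 kcal/mol or less; a lower member can be named in electronic energy in 92 pairs: in the zero-point-corrected energy the same member is lower in 87, the other in none, and the call is too close in 5; this pair was itself counted.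

For one more pair from the class, estimate the difference in the zero-point-corrected energy by the one in electronic energy; eight times out of ten the two lie within 0.4 kcal/mol; in 87 of the 92 ranked pairs the lower member stays the same; for a single reaction energy the median shift is 5.4 kcal/mol, two times the difference's 0.2 kcal/mol or more; whether the harmonic treatment is right in itself, these counts do not say.

Held against that rule, this pair's difference changes by 0.3 kcal/mol, within the rule's 0.4 kcal/mol; the trimethylsilyl member stays the lower member, in electronic energy and in the zero-point-corrected energy.

How often such an estimate holds was counted on some computed cases of the class; for further cases it may hold less often.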